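The bonds that have to be made and broken are read from the reaction as drawn, `c1ccc([C:8]#[N+:5][CH2-:2])cc1.CS[C:6]#[CH:4]>>CS[C:6]1=[CH:4][C:8](c2ccccc2)=[N:5][CH2:2]1`. As drawn, from left to right, this step is a 1,3-dipolar cycloaddition of a nitrile ylide to an alkyne. Two bonds form, C8-C4 and C2-C6, and none breaks. The nitrile ylide `[CH2-:2][N+:5]#[C:8]c1ccccc1` is a chain of three reacting atoms, C8, N5 and C2. N5 carries the positive formal charge and a triple bond to C8, which bears a phenyl ring. C2 is a methylene end with two hydrogens and the negative formal charge. The alkyne `[CH:4]#[C:6]SC` is terminal: C4 carries one hydrogen, and C6 carries a methylthio group through its sulfur. The new bond C8-C4 links the phenyl-bearing carbon to the hydrogen-bearing alkyne carbon, and the new bond C2-C6 links the methylene end to the sulfur-bearing carbon. The product `CS[C:6]1=[CH:4][C:8](c2ccccc2)=[N:5][CH2:2]1` is a five-membered ring of C2, C6, C4, C8 and N5, and it carries no formal charge. C4-C6 drops to a double bond in this ring, and N5 has a double bond to C8. A solvent model enters by single points alone, on the geometries optimised in the gas phase; barriers are told in electronic energy, at B3LYP-D3(BJ)/def2-SVP; each barrier stands above the separated molecules. This step has a barrier of 2.0 kcal/mol in the gas phase and one of 3.3 kcal/mol in a conductor-like polarizable continuum model of acetonitrile; the shift with the change of medium is +1.3 kcal/mol. Across the 305 steps counted in this class, the same change of medium shifts the barrier by +1.8 kcal/mol in the median, and by +1.1 kcal/mol to +2.6 kcal/mol in eight of ten; this step belongs to those counted and lies within that span. With a further step of the class in view, add 1.8 kcal/mol to its barrier in the gas phase to estimate the one in the conductor-like model of acetonitrile; the margin that goes with the estimate is 0.8 kcal/mol, the span's greatest distance from the median; such a margin leaves the continuum model's own error aside. This step's barrier by the rule is 2.0 kcal/mol plus 1.8 kcal/mol, which is 3.8 kcal/mol; the calculation in the conductor-like model of acetonitrile gives 3.3 kcal/mol, and that leaves 0.5 kcal/mol, inside the margin; had nothing been added, 1.3 kcal/mol would lie between the two.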